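Notes to self, reading the structures as drawn. The diene is `[CH2:5]=[CH:3][C:1](=[CH2:6])Br`: a bromine sits on C1, one of its two inner carbons, and the other inner carbon, C3, carries a hydrogen. The outer carbons are methylene ends, C6 bonded to C1 and C5 bonded to C3. The alkene is `N#C/[CH:2]=[CH:4]/Cl`, and each of its two carbons has one group and one hydrogen: the cyano group on C2, the chlorine on C4. Those two groups stand on opposite sides of the double bond. With labels on the reacting atoms, the whole step is `Br[C:1]([CH:3]=[CH2:5])=[CH2:6].N#C/[CH:2]=[CH:4]/Cl>>N#C[C@H:2]1[CH2:6][C:1](Br)=[CH:3][CH2:5][C@@H:4]1Cl`.

Now the bonds. The diene's two ends add across the alkene: C5-C4 forms, and C6-C2 forms. That makes two new bonds in the same step, and no bond breaks as drawn. Inside the diene, C3-C1 rises to a double bond, while C5-C3 drops to a single bond and C1-C6 drops to a single bond. The alkene's C4-C2 drops to a single bond as well. At the transition state, the reacting atoms make a ring of six atoms, and this is the exo path.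

The product is `N#C[C@H:2]1[CH2:6][C:1](Br)=[CH:3][CH2:5][C@@H:4]1Cl`, a cyclohexene. Going round its ring of six carbons: C2, C6, C1, C3, C5, C4, and back to C2. The bromine stays on C1, which is now an alkene carbon of the ring, with C3 as its partner. The cyano group stays on C2 and the chlorine on C4, so these two groups sit on adjacent saturated ring carbons, each of which is a stereocentre as drawn. C6 lies between the cyano-bearing C2 and the bromine-bearing C1. C5 lies between the chlorine-bearing C4 and C3.

A card of this reaction's class is counted over 50 reactions that we have computed ourselves, each with a path that joins its two ends; each is, as drawn, a Diels-Alder reaction; all of them are computed here along the path that puts the dienophile's carbonyl, cyano or nitro group exo (away from the diene's inner carbons) and places the carbon that bears it 1,3 to the diene's substituted carbon on the new ring, and pair a 2-substituted open-chain diene with an (E)-1,2-disubstituted alkene. Energies are electronic energies at ωB97M-V/def2-TZVP//B3LYP-D3(BJ)/def2-SVP in the gas phase; a barrier counts from the separated molecules. The card's barriers have a median of 19.4 kcal/mol; eight of ten lie between 16.4 kcal/mol and 24.2 kcal/mol. Tried on its own members, each left out in turn, the median of the others misses the calculated barrier by 2.6 kcal/mol on the mean; 54% of these estimates lie within two kcal/mol. This reaction's own estimate, made without it, is 19.3 kcal/mol. Its calculated barrier is 20.5 kcal/mol. Against the card's middle eight tenths this barrier lies inside the span. The estimate missed by 1.2 kcal/mol, too low; that is smaller than the card's mean error of 2.6 kcal/mol. At the saddle point, for C5-C4 the card's middle eight tenths run from 2.07 Å to 2.18 Å, the card's estimate is 2.13 Å, the calculated length 2.17 Å; for C6-C2 the card's middle eight tenths run from 2.26 Å to 2.47 Å, the card's estimate is 2.38 Å, the calculated length 2.36 Å. As judged by how far its bonds have changed, the saddle point is early.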